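What sits on the reacting atoms? The drawing answers that: `COc1cc(OC)c([C@H](/C=C/c2ccccc2)[OH:5])c(OC)c1.CN(C)c1cc[n+:2]([C:8](C)=O)cc1.CC(=O)[O-:7]>>COc1cc(OC)c([C@H](/C=C/c2ccccc2)[O:5][C:8](C)=O)c(OC)c1.CC(=O)[OH:7].CN(C)c1cc[n:2]cc1`. O5 is the hydroxyl oxygen of the substrate, and H5 is its hydrogen. The carbon bearing O5 also carries an alkene arm ending in a phenyl ring. The same carbon carries an aryl ring with three methoxy groups, two of them ortho to that carbon. C8 is the carbonyl carbon of the acetyl dimethylaminopyridinium and is bonded to the ring nitrogen N2, which bears the formal positive charge. A dimethylamino group stands para to N2. O7 is the negatively charged oxygen of the acetate. O5-C8 and H5-O7 must form, while C8-N2 and O5-H5 must break. What happens here is an acyl transfer from an acyl pyridinium ion to an alcohol, with a carboxylate taking the proton.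

What could anyone infer from this much? The forecaster was shown the structures, the changing bonds, the method and the questions, but no number. The forecaster pictured the reactants in the gas phase as a tight ion pair, and it reasoned that giving up part of that stabilisation should raise the barrier. The forecaster thought the dimethylamino group would make the cation less electrophilic, but that the cation should remain highly activated. The forecaster expected the ortho methoxy groups and the styryl arm to impede approach to C8 somewhat. From these points the forecaster judged how high the barrier should be.

The forecaster reasoned that an alkoxide was a stronger base than acetate, so H5 should stay on O5 until the new carbon-oxygen bond had developed substantially. The forecaster also reasoned that O5 should become much more acidic on binding to C8, and it expected a nearly shared proton at the transition state. The forecaster judged C8-N2 in the cation to be long and weak. That bond should stretch further as C8 pyramidalised, and its loss should be easy once alkoxide character had formed.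

Do the structures bear scrutiny? Take the proton first. The optimised structures have an O5-H5 length of 0.99 Å in the path's first minimum and an O5-H5 distance of 1.16 Å in the transition structure. The forecast of 1.20 Å for O5-H5 is 0.04 Å longer than the calculated value. How close is O7 to H5? The calculation gives H5-O7 of length 1.27 Å at the saddle, beside H5-O7 at 0.98 Å at the path's end.

The bond to the pyridine ring needs the same test. The computed geometries have C8-N2 at 1.48 Å at the reactant end and a C8-N2 distance of 1.56 Å at the saddle point. On C8-N2, the forecast of 1.85 Å for C8-N2 is 0.29 Å longer than the calculated value. How close is O5 to C8? The saddle point shows O5-C8 of length 1.82 Å in the transition state, beside O5-C8 at 1.36 Å at the path's product end.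

Distances alone leave one question open. The Wiberg bond orders stem from GFN2-xTB. At C8 the calculation finds O5-C8 with a bond order of 0.44 at the saddle and C8-N2 with a bond order of 0.77. Around H5 the structure has O5-H5 with a bond order of 0.46 and H5-O7 with a bond order of 0.36.

What is the barrier? The geometries and energies come from OrbMol v2, which is a neural network potential. The potential approximates ωB97M-V/def2-TZVPD. A small network trained on similar steps at the potential's target DFT level corrected the electronic energies. Gas-phase electronic energy is meant, measured from the minimum on the reactant side; in that minimum the molecules lie together as a single complex. The calculation returns a 7.9 kcal/mol barrier. The blind forecast of 13.0 kcal/mol for the barrier lies 5.1 kcal/mol over the calculated value. Where does the step finish? It comes out with a reaction energy of -18.2 kcal/mol from start to end of the path, the products lying together as one complex. Just one starting conformer and arrangement of the partners was followed. Zero-point energy is not part of the electronic energies, while a hydrogen moves in this step. The path ends with the pyridine off the carbon, and a shallow adduct in between cannot be ruled out at the reference level.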